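Consider `C[C:1]#[N+:5][S-:4].CO/[CH:6]=[CH:7]/C=O>>CO[C@H:6]1[C:1](C)=[N:5][S:4][C@@H:7]1C=O`. In the nitrile sulfide a methyl group sits on C1, which is triply bonded to N5; N5 bears a formal positive charge and is joined to S4, which bears a formal negative charge. In the alkene a methoxy group sits on C6 and a formyl group sits on C7, and each of these two carbon atoms carries one hydrogen. As drawn, from left to right, this step is a 1,3-dipolar cycloaddition of a nitrile sulfide to an alkene.

Reading the two sides against each other, C1-C6 forms and S4-C7 forms, closing a five-membered ring of C1, N5, S4, C7 and C6. C6-C7 drops to a single bond, and C1-N5, triple on the left, stands double on the right. At the saddle point between the two sides, the formyl group is s-cis to the reacting C6-C7 double bond. The saddle point and the minima on both sides were optimised at B3LYP-D3(BJ)/def2-SVP, and every other level below is a single point on those geometries. How high is the barrier at the level of those geometries, what is the reaction energy, and how far do the two numbers differ from one level to the next?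

The level is B3LYP-D3(BJ)/def2-SVP in the gas phase and the energies are given in electronic energy, unless something else is named; a barrier is counted from the separated molecules. The calculation gives a 5.8 kcal/mol barrier in electronic energy above the separated molecules at B3LYP-D3(BJ)/def2-SVP in the gas phase. Alongside it stands a reaction energy of -31.8 kcal/mol in electronic energy between the separate, relaxed molecules of the two sides at B3LYP-D3(BJ)/def2-SVP in the gas phase. These two numbers are the reference for each shift below.

A change of basis set comes next, and this single point yields a 7.1 kcal/mol barrier in electronic energy above the separated molecules at B3LYP-D3(BJ)/6-31G(d)//B3LYP-D3(BJ)/def2-SVP in the gas phase. The same single point has a reaction energy of -32.3 kcal/mol in electronic energy between the separate, relaxed molecules of the two sides at B3LYP-D3(BJ)/6-31G(d)//B3LYP-D3(BJ)/def2-SVP in the gas phase. Going from B3LYP-D3(BJ)/def2-SVP to B3LYP-D3(BJ)/6-31G(d)//B3LYP-D3(BJ)/def2-SVP, in electronic energy in the gas phase, raises the barrier, counted from the separated molecules, by 1.2 kcal/mol.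

The same basis set returns in the next single point, which gives a 16.3 kcal/mol barrier in electronic energy above the separated molecules at B3LYP/6-31G(d)//B3LYP-D3(BJ)/def2-SVP in the gas phase. Paired with it is a reaction energy of -22.7 kcal/mol in electronic energy between the separate, relaxed molecules of the two sides at B3LYP/6-31G(d)//B3LYP-D3(BJ)/def2-SVP in the gas phase. Going from B3LYP-D3(BJ)/def2-SVP to B3LYP/6-31G(d)//B3LYP-D3(BJ)/def2-SVP, in electronic energy in the gas phase, raises the barrier, counted from the separated molecules, by 10.4 kcal/mol.

The next pair of levels shares one functional across two basis sets. The pair opens with an 11.3 kcal/mol barrier in electronic energy above the separated molecules at M06-2X/6-311+G(d,p)//B3LYP-D3(BJ)/def2-SVP in the gas phase. Beside it the calculation places a reaction energy of -35.1 kcal/mol in electronic energy between the separate, relaxed molecules of the two sides at M06-2X/6-311+G(d,p)//B3LYP-D3(BJ)/def2-SVP in the gas phase. Going from B3LYP-D3(BJ)/def2-SVP to M06-2X/6-311+G(d,p)//B3LYP-D3(BJ)/def2-SVP, in electronic energy in the gas phase, raises the barrier, counted from the separated molecules, by 5.5 kcal/mol.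

The second level of the pair comes to a 13.0 kcal/mol barrier in electronic energy above the separated molecules at M06-2X/def2-TZVP//B3LYP-D3(BJ)/def2-SVP in the gas phase. Its counterpart for the whole step is a reaction energy of -33.7 kcal/mol in electronic energy between the separate, relaxed molecules of the two sides at M06-2X/def2-TZVP//B3LYP-D3(BJ)/def2-SVP in the gas phase. Going from B3LYP-D3(BJ)/def2-SVP to M06-2X/def2-TZVP//B3LYP-D3(BJ)/def2-SVP, in electronic energy in the gas phase, raises the barrier, counted from the separated molecules, by 7.1 kcal/mol.

The final single point in the series gives a 12.8 kcal/mol barrier in electronic energy above the separated molecules at ωB97X-D/6-311+G(d,p)//B3LYP-D3(BJ)/def2-SVP in the gas phase. With it comes a reaction energy of -35.4 kcal/mol in electronic energy between the separate, relaxed molecules of the two sides at ωB97X-D/6-311+G(d,p)//B3LYP-D3(BJ)/def2-SVP in the gas phase. Going from B3LYP-D3(BJ)/def2-SVP to ωB97X-D/6-311+G(d,p)//B3LYP-D3(BJ)/def2-SVP, in electronic energy in the gas phase, raises the barrier, counted from the separated molecules, by 7.0 kcal/mol.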